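How far along its path does the saddle point of this azide and alkene step lie, and does the step go with its class?

Take the bonds to be made and broken straight from the reaction as drawn: `N#CC[N:2]=[N+:9]=[N-:1].C[C:7](C)=[CH2:3]>>C[C:7]1(C)[N:1]=[N:9][N:2](CC#N)[CH2:3]1`. As drawn, from left to right, this step is a 1,3-dipolar cycloaddition of an azide to an alkene. Now read the changes off the drawing: N2-C3 forms, N1-C7 forms, N2-N9 drops to a single bond and C3-C7 drops to a single bond.

Let us walk through each molecule in turn. The azide is `N#CC[N:2]=[N+:9]=[N-:1]`, an unbranched chain of three nitrogens: N2, then N9, then N1. As drawn, N2-N9 is a double bond, N9 in the middle carries the formal positive charge, and N1 at the end of the chain carries the formal negative charge. N2 bears the one substituent of the azide, a cyanomethyl group: a methylene carbon joined to N2 on one side and to the cyano group on the other.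

The alkene is `C[C:7](C)=[CH2:3]`. Its double bond is C3-C7. C3 is a methylene end, with two hydrogens and no other group. C7 carries two methyl groups and no hydrogen.

Now match the ends. N2, the atom with the cyanomethyl group, goes to C3, the methylene end. N1, the bare end of the azide chain, goes to C7, the carbon with the two methyl groups.

The product is `C[C:7]1(C)[N:1]=[N:9][N:2](CC#N)[CH2:3]1`. Its ring runs C7, N1, N9, N2, C3 and back to C7. In that ring N1 and N9 are joined by a double bond, N2 keeps the cyanomethyl group and has three single bonds, C3 is a ring methylene, and C7 holds both methyl groups and has four single bonds. The two formal charges of the azide are gone in the drawing. The cyano group and the methyl groups stand in the product as they stood in the reactants.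

Both new bonds belong to the same step, and at the saddle point the reacting atoms N2, C3, C7, N1 and N9 form a ring of five atoms.

How far a bond has come means the share that it has made of its change in Wiberg bond order between the path's two ends; energies are electronic, at B3LYP-D3(BJ)/def2-SVP, in the gas phase, counted from the complex of the two partners. 18.8 kcal/mol is the barrier, -26.2 kcal/mol the reaction energy. At the saddle point N2-C3 measures 2.19 Å (bond order 0.32) and N1-C7 measures 2.18 Å (bond order 0.32). There the two forming bonds have come 33% of their way on the mean; in its class, 434 steps computed alike, the median is 35% and eight of ten lie between 26% and 39%: this step lies inside that span. Halved at the median of their reaction energies, -21.0 kcal/mol, these steps show a median of 34% at the saddle points of the more downhill half and of 37% in the other half: in this class the bonds have come less far at the saddle points of the more downhill steps; this step is of the more downhill half. Its class beside two others computed alike, in the order of their median reaction energies; each gives that median and the median of how far the bonds have come at the saddle points: 158 steps of the kind a 1,3-dipolar cycloaddition of an azimine to an alkyne: -51.5 kcal/mol, 30%; this step's own class, 434 steps: -21.0 kcal/mol, 35%; 74 steps of the kind a loss of dinitrogen from a 2,5-disubstituted tetrazole to a nitrile imine: +20.4 kcal/mol, 68%. A next step of this step's class has 9 points to allow for around the class's median: eight of ten or more of its steps keep within that; less far the more downhill that next step is.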